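Here is the reaction; read it for the bonds that have to be made and broken: `FC(F)[CH2:7][OH:9].C/[N:1]=[CH:8]/c1ccc(Cl)cc1>>FC(F)[CH:7]=[O:9].C[NH:1][CH2:8]c1ccc(Cl)cc1`. The step drawn here, read from left to right, is an uncatalysed transfer of two hydrogens from an alcohol to an imine. Which bonds are they? H7-C8 and H9-N1 form, H7-C7 and O9-H9 break. What does each molecule bring? On the left you have the alcohol `FC(F)[CH2:7][OH:9]`. Look at its reacting end: O9 carries H9, and C7 carries O9, H7, a second hydrogen without a label and a difluoromethyl group, whose two fluorines stand on the carbon next to C7. The partner is the imine `C/[N:1]=[CH:8]/c1ccc(Cl)cc1`. What sits on its double bond? N1 bears a methyl group, and C8 bears one hydrogen and a benzene ring, with the chlorine para to C8 on that ring. What becomes of the carbon-oxygen and carbon-nitrogen bonds? C7-O9 rises to a double bond and C8-N1 drops to a single bond. What do you hold on the right? You hold the aldehyde `[O:9]=[CH:7]C(F)F`, with its new double bond at C7, and the secondary amine `C[NH:1][CH2:8]c1ccc(Cl)cc1`, in which N1 now bears a hydrogen and C8 two hydrogens. The geometries come from B3LYP-D3(BJ)/def2-SVP; the barriers, electronic energies in the gas phase, count from the separated molecules. From M06-2X/def2-TZVP to ωB97M-V/def2-TZVP this step's barrier goes from 31.6 kcal/mol to 30.5 kcal/mol: by -1.1 kcal/mol. The moves of 188 steps computed alike in its class have the median -0.1 kcal/mol; eight of ten are found in the span from -0.7 kcal/mol to +0.3 kcal/mol: this step lies under the lower end of that span. Little comes from the class's median move, -0.1 kcal/mol, so look to the allowance; for a next step of this class computed alike, add the class's median to its barrier at M06-2X/def2-TZVP and allow 0.6 kcal/mol either way for the barrier at ωB97M-V/def2-TZVP: eight of ten or more of the counted steps lay inside. Left as it stands, this step's 31.6 kcal/mol at M06-2X/def2-TZVP lies 1.1 kcal/mol from its barrier at ωB97M-V/def2-TZVP; adding the median gives 31.5 kcal/mol and leaves 1.0 kcal/mol: outside the allowance. The 188 steps counted do not include this step.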